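The bonds to watch in `CO[C:3]1=[C:7](C)[CH2:8]S[CH2:4]1>>CO[c:3]1[c:7](C)[cH:8]s[cH:4]1.[H][H]` are H8-C8 and C4-H4, which break, and H8-H4, which forms. As drawn, from left to right, this step is a loss of dihydrogen from a five-membered ring (a 1,4-elimination across the ring). One molecule goes in, and a ring plus a molecule of dihydrogen come out. The starting ring has five members, one of them sulfur. The methoxy group stands on C3 and the methyl group on C7. H8 leaves C8 and H4 leaves C4, the two carbons bonded to sulfur. With those hydrogens gone, C8-C7 and C3-C4 gain double-bond character, and C7-C3 drops to a single bond.

A synthetic chemist wants one plain thing here: the height of the climb. But when I read "the barrier" for this step, which number am I reading? Does the height stay put from one kind of energy to the next? And what happens to it when the same structures go to another level of theory?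

One convention comes before any figure: energies are given in electronic energy at ωB97M-V/def2-TZVP//B3LYP-D3(BJ)/def2-SVP in the gas phase and a barrier is counted from the reactant at its lowest located minimum, unless something else is named. On that footing, the calculation gives the step a 63.8 kcal/mol barrier above the reactant at its lowest located minimum, in electronic energy at ωB97M-V/def2-TZVP//B3LYP-D3(BJ)/def2-SVP in the gas phase.

Now go through the kinds of energy, starting from that bare electronic number. With zero-point energy put in, the step carries a 59.0 kcal/mol barrier above the reactant at its lowest located minimum, in electronic energy with zero-point energy at ωB97M-V/def2-TZVP//B3LYP-D3(BJ)/def2-SVP in the gas phase. Alongside it, going from electronic energy to electronic energy with zero-point energy at B3LYP-D3(BJ)/def2-SVP in the gas phase lowers the barrier, counted from the reactant at its lowest located minimum, by 4.8 kcal/mol.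

The enthalpy of activation is the heat content of the saddle point minus that of the reactant, with vibrational and thermal energy counted in. For this step the figure is a 58.5 kcal/mol barrier above the reactant at its lowest located minimum, in enthalpy at ωB97M-V/def2-TZVP//B3LYP-D3(BJ)/def2-SVP in the gas phase. Here too there is a companion shift: going from electronic energy to enthalpy at B3LYP-D3(BJ)/def2-SVP in the gas phase lowers the barrier, counted from the reactant at its lowest located minimum, by 5.3 kcal/mol.

Next on the way comes free energy, and the step there has a 59.5 kcal/mol barrier above the reactant at its lowest located minimum, in free energy (harmonic, 1 atm) at ωB97M-V/def2-TZVP//B3LYP-D3(BJ)/def2-SVP in the gas phase. Its companion shift is this: going from electronic energy to free energy (harmonic, 1 atm) at B3LYP-D3(BJ)/def2-SVP in the gas phase lowers the barrier, counted from the reactant at its lowest located minimum, by 4.3 kcal/mol. A different handling of the low modes gives a 59.4 kcal/mol barrier above the reactant at its lowest located minimum, in free energy (low modes after Grimme, 1 atm) at ωB97M-V/def2-TZVP//B3LYP-D3(BJ)/def2-SVP in the gas phase. Changing the standard state gives a 59.5 kcal/mol barrier above the reactant at its lowest located minimum, in free energy (harmonic, 1 M) at ωB97M-V/def2-TZVP//B3LYP-D3(BJ)/def2-SVP in the gas phase. With both changes made, the step has a 59.4 kcal/mol barrier above the reactant at its lowest located minimum, in free energy (low modes after Grimme, 1 M) at ωB97M-V/def2-TZVP//B3LYP-D3(BJ)/def2-SVP in the gas phase.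

Now hold the structures still and change only the method that prices them. One set of structures, the saddle point and the minima on both sides as optimised at B3LYP-D3(BJ)/def2-SVP, gives a barrier in electronic energy above the reactant at its lowest located minimum in the gas phase of 60.3 kcal/mol at B3LYP-D3(BJ)/def2-SVP, 65.1 kcal/mol at M06-2X/def2-TZVP, 65.6 kcal/mol at ωB97X-D/def2-SVP, 65.4 kcal/mol at ωB97X-D/def2-TZVP and 63.8 kcal/mol at ωB97M-V/def2-TZVP. Taking these one at a time, set against B3LYP-D3(BJ)/def2-SVP, M06-2X/def2-TZVP//B3LYP-D3(BJ)/def2-SVP raises the barrier, counted from the reactant at its lowest located minimum, by 4.8 kcal/mol; both barriers are in electronic energy in the gas phase. Next in the row, set against B3LYP-D3(BJ)/def2-SVP, ωB97X-D/def2-SVP//B3LYP-D3(BJ)/def2-SVP raises the barrier, counted from the reactant at its lowest located minimum, by 5.3 kcal/mol; both barriers are in electronic energy in the gas phase. To close the row, set against B3LYP-D3(BJ)/def2-SVP, ωB97X-D/def2-TZVP//B3LYP-D3(BJ)/def2-SVP raises the barrier, counted from the reactant at its lowest located minimum, by 5.1 kcal/mol; both barriers are in electronic energy in the gas phase.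

That leaves where the step leads. The step shows a reaction energy that comes to 14.3 kcal/mol between the minima at the two ends of the path, in electronic energy at ωB97M-V/def2-TZVP//B3LYP-D3(BJ)/def2-SVP in the gas phase. The path has a reaction energy that comes to 13.8 kcal/mol between the minima at the two ends of the path, in electronic energy at B3LYP-D3(BJ)/def2-SVP in the gas phase.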